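`COC(=O)c1ccc([C@H:4]2[CH:3]=[CH:9][CH2:2][C:7](=O)[O:8]2)cc1>>COC(=O)c1ccc(/[CH:4]=[CH:3]\[CH:9]=[CH2:2])cc1.O=[C:7]=[O:8]`

`O=[C:7]1[CH2:2][CH:9]=[CH:3][C@H:4](c2ccc(C(F)(F)F)cc2)[O:8]1>>O=[C:7]=[O:8].FC(F)(F)c1ccc(/[CH:4]=[CH:3]\[CH:9]=[CH2:2])cc1`

Read from left to right, both reactions drawn here are of one class: each is a retro-hetero-Diels-Alder loss of carbon dioxide from a 3,6-dihydro-2-pyranone to a diene.

One change between the two drawings: the 4-(methoxycarbonyl)phenyl member carries a methoxycarbonyl group on its phenyl ring, and the 4-(trifluoromethyl)phenyl member carries a trifluoromethyl group in that position. Everything else matches, atom for atom. Each reactant is a six-membered lactone with ring atoms C4, C3, C9, C2, C7 and O8. Reading round the ring: C7 is the carbonyl carbon, O8 the ring oxygen, C2 a methylene, C3 and C9 the two ends of the ring's double bond, and C4 a stereocentre holding one hydrogen and the aryl group.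

Two ring bonds break in both members: C2-C7 and C4-O8. Drawn this way, the ring simply opens into two fragments, and no two atoms that were apart become joined. The bonds left in the ring reorganise: C3-C4 rises to a double bond, C2-C9 rises to a double bond, C9-C3 drops to a single bond, and O8-C7 rises to a double bond.

Where the changed group sits: on neither a reacting atom nor a neighbour of one. The phenyl ring is bonded to C4, one end of the breaking C4-O8 bond, and the group stands on the phenyl carbon opposite that attachment, further off. The products are carbon dioxide, built from C7, O8 and the carbonyl oxygen, and a diene with the chain C4, C3, C9, C2, the aryl group on its C4 end.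

At 1.0 kcal/mol or less a gap counts as too close to call; both members' barriers are counted from the reactant at its lowest located minimum; every barrier below is computed at B3LYP-D3(BJ)/def2-SVP in the gas phase; each structure is optimised at B3LYP-D3(BJ)/def2-SVP, and the harmonic frequencies are computed on it at the same level; a free energy here means 298.15 K and an ideal gas at 1 atm for every molecule.

The 4-(methoxycarbonyl)phenyl member comes to a barrier of 37.5 kcal/mol in electronic energy, the 4-(trifluoromethyl)phenyl member to one of 38.0 kcal/mol; the gap, 0.5 kcal/mol, is too close to call.

The barriers in free energy are 35.8 kcal/mol for the 4-(methoxycarbonyl)phenyl member and 38.0 kcal/mol for the 4-(trifluoromethyl)phenyl member; the gap is 2.2 kcal/mol, and the lower barrier is the 4-(methoxycarbonyl)phenyl member's.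

Between electronic energy and free energy the two barriers move by -1.7 kcal/mol (the 4-(methoxycarbonyl)phenyl member) and 0.0 kcal/mol (the 4-(trifluoromethyl)phenyl member); the gap between the two, counted as the 4-(trifluoromethyl)phenyl member's barrier less the 4-(methoxycarbonyl)phenyl member's, changes from +0.5 kcal/mol to +2.2 kcal/mol, by 1.7 kcal/mol.

With 387 pairs of 306 reactions of this class counted, 2.1 kcal/mol is the median size of a barrier's move and 0.5 kcal/mol that of a gap's; eight of ten gaps move by 1.1 kcal/mol or less; of the 267 pairs whose gap is called in electronic energy, the order in free energy is the same in 242, the reverse in 1 and too close to call in 24; this pair is one of those counted.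

Should a further pair of this class come up, the estimate of the gap in free energy is the gap in electronic energy, to within 1.1 kcal/mol in eight cases of ten; against a gap's 0.5 kcal/mol, a barrier's own median move is 2.1 kcal/mol: twice as much or more; these numbers are on the change of the kind of energy alone, not on how true the harmonic treatment is.

This pair's gap moves by 1.7 kcal/mol, beyond the allowance of 1.1 kcal/mol; in electronic energy the two are too close to call; in free energy the 4-(methoxycarbonyl)phenyl member has the lower barrier.

How often such an estimate holds was counted on some computed cases of the class; for further cases it may hold less often.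

Outside that comparison, on the same geometries, the more reliable ωB97M-V/def2-TZVP gives electronic barriers of 45.5 kcal/mol for the 4-(methoxycarbonyl)phenyl member and 45.9 kcal/mol for the 4-(trifluoromethyl)phenyl member.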